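`C[C@@H:7]1[CH:4]=[C:1](Br)[CH2:6][C:8](=O)[O:9]1`

Student: How does this ring give up its carbon dioxide?

Tutor: Two bonds have to break, C6-C8 and C7-O9, and no bond forms between atoms that were apart. The reaction as drawn is `C[C@@H:7]1[CH:4]=[C:1](Br)[CH2:6][C:8](=O)[O:9]1>>C/[CH:7]=[CH:4]\[C:1](Br)=[CH2:6].O=[C:8]=[O:9]`. Let us read it slowly, the left side atom by atom. The reactant is a six-membered ring. Its ring atoms run C1, C4, C7, O9, C8, C6 and back to C1. C1 carries the bromine and is doubly bonded to C4. C7 carries the methyl group and is bonded to O9. C8 carries the carbonyl oxygen and stands between O9 and the methylene carbon C6.

Now the right side. C8 and O9 leave as carbon dioxide, with the carbonyl oxygen still on C8. The other four ring atoms stay behind as a chain, C6, C1, C4, C7, in the diene, with the bromine still on C1 and the methyl group still on C7. The four ring bonds that survive are redrawn too. C6-C1 rises to a double bond. C4-C7 rises to a double bond. O9-C8 rises to a double bond. C1-C4 drops to a single bond.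

As drawn, from left to right, this step is a retro-hetero-Diels-Alder loss of carbon dioxide from a 3,6-dihydro-2-pyranone to a diene.

That leaves two things to ask. Where on the path does the transition state lie? And do C6-C8 and C7-O9 give way together, or one after the other? To answer, we walk the path from the reactant end toward the product end, watching those two bonds. The walk needs two conventions. What follows is electronic energy at B3LYP-D3(BJ)/def2-SVP in the gas phase wherever nothing else is named, with each barrier counted from the minimum at the reactant end of the path. The charges are IAO charges and the bond orders are of Wiberg's kind, in the IAO basis.

Keep your eye on the lengths and bond orders of the two breaking bonds as we go up the climb. At 51% of the stretch of the path in which the bonds change the electronic energy at B3LYP-D3(BJ)/def2-SVP in the gas phase is 42.2 kcal/mol above the minimum at the reactant end of the path, with C6-C8 at 1.73 Å (bond order 0.67), C7-O9 at 2.21 Å (0.29).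

Now look for the top of the climb, the saddle point between the two ends. The transition state comes at 55% of the stretch of the path in which the bonds change. Judged by how far the bond changes have come, the transition state is central. For its height the calculation has a barrier in electronic energy above the minimum at the reactant end of the path at B3LYP-D3(BJ)/def2-SVP in the gas phase that comes to 42.4 kcal/mol. Beside that stands a barrier in electronic energy above the minimum at the reactant end of the path at ωB97M-V/def2-TZVP//B3LYP-D3(BJ)/def2-SVP in the gas phase that comes to 49.1 kcal/mol.

On to the second question, the one about the two breaking bonds. Along the path the bonds change in one stage. Then take the bonds one at a time. C7-O9 is half changed at 40% of the stretch of the path in which the bonds change, and C6-C8 is half changed at 63% of that stretch. Along the path C6-C8 lags behind C7-O9. Read the saddle point for the same pair of bonds. At the transition state, C7-O9 is further along than C6-C8.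

One place remains to look at, past the top, on the way toward carbon dioxide and the diene. What is left of the two bonds there, and how high does the system still stand? At 99% of the stretch of the path in which the bonds change the electronic energy at B3LYP-D3(BJ)/def2-SVP in the gas phase is 20.8 kcal/mol above the minimum at the reactant end of the path, with C6-C8 at 2.33 Å (bond order 0.09), C7-O9 at 2.54 Å (0.01). The point at 99% of that stretch is not the path's end: its energy stands 19.8 kcal/mol above the minimum at the product end of the path. The step as a whole has a reaction energy of 1.0 kcal/mol in electronic energy between the minima at the two ends of the path at B3LYP-D3(BJ)/def2-SVP in the gas phase.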